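I look at what sits on the reacting atoms in `[CH:7]#[N+:9][CH2-:3].Brc1ccc(C[C:1]#[CH:4])cc1>>Brc1ccc(C[C:1]2=[CH:4][CH2:3][N:9]=[CH:7]2)cc1`. C7 carries one hydrogen and a triple bond to N9. N9 bears the formal positive charge. C3 is a methylene carbon with the formal negative charge. On the other partner, C4 carries a hydrogen. C1 carries a methylene group, and that methylene holds the bromophenyl ring. C7-C1 forms. C3-C4 forms. The drawing fixes that pairing. C1-C4 and C7-N9 are double bonds in the product. The product carries a five-membered ring.

As drawn, from left to right, this step is a 1,3-dipolar cycloaddition of a nitrile ylide to an alkyne.

How high is the climb? I have no number in hand yet, so I start with the forecaster. The forecaster reasoned that nitrile ylides were among the most reactive dipoles. It reasoned that the terminal carbanion was poorly stabilized. It thought the dipole had a small energy gap. The forecaster judged that bending the dipole toward the cycloaddition geometry would cost little. The forecaster expected the alkyl substituent on C1 to add slightly to the barrier. The bromophenyl group should exert only a small inductive pull.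

And the energy of the whole step? The forecaster reasoned that two pi bonds would be exchanged for two sigma bonds. It expected the charge-separated dipole to be quenched. It expected energy to be released on both counts.

Now I turn to the calculation. Unless something else is named, an energy here is an electronic energy at ωB97M-V/def2-TZVP on geometries from B3LYP-D3(BJ)/def2-SVP in the gas phase and a barrier is counted from the separated molecules. The climb to the saddle point comes out as a 7.9 kcal/mol barrier in electronic energy above the separated molecules at ωB97M-V/def2-TZVP//B3LYP-D3(BJ)/def2-SVP in the gas phase. The blind forecast of 8.0 kcal/mol for the barrier in electronic energy above the separated molecules at ωB97M-V/def2-TZVP//B3LYP-D3(BJ)/def2-SVP in the gas phase lies 0.1 kcal/mol over the calculated value and counts as a hit.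

Which zero do I count from? So far it was the separated molecules. The two partners also form a complex at the reactant end of the path. That zero gives a 12.9 kcal/mol barrier in electronic energy above the complex of the two partners at ωB97M-V/def2-TZVP//B3LYP-D3(BJ)/def2-SVP in the gas phase. Counted from the complex of the two partners the barrier in electronic energy at B3LYP-D3(BJ)/def2-SVP in the gas phase is 6.3 kcal/mol higher than counted from the separated molecules. One caution: in a basis of this size each partner borrows the other's basis functions once the two are close, which lowers the complex and the transition state by a few kcal/mol against the separated molecules (basis-set superposition).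

Now I hold the structures fixed and vary the method. One set of structures, the saddle point and the minima on both sides as optimised at B3LYP-D3(BJ)/def2-SVP, gives a barrier in electronic energy above the separated molecules in the gas phase of 5.6 kcal/mol at B3LYP-D3(BJ)/def2-SVP, 7.1 kcal/mol at B3LYP-D3(BJ)/def2-TZVP, 5.6 kcal/mol at PBE0-D3(BJ)/def2-TZVP and 7.9 kcal/mol at ωB97M-V/def2-TZVP. Set against the geometry's own level, from B3LYP-D3(BJ)/def2-SVP to B3LYP-D3(BJ)/def2-TZVP//B3LYP-D3(BJ)/def2-SVP the barrier, counted from the separated molecules, rises by 1.5 kcal/mol; both barriers are in electronic energy in the gas phase. Beside that stands the second shift: from B3LYP-D3(BJ)/def2-SVP to PBE0-D3(BJ)/def2-TZVP//B3LYP-D3(BJ)/def2-SVP the barrier, counted from the separated molecules, moves by 0.0 kcal/mol: the two values count as about the same; both barriers are in electronic energy in the gas phase.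

Where does the step lead? The path ends with a reaction energy of -90.5 kcal/mol in electronic energy between the minima at the two ends of the path at ωB97M-V/def2-TZVP//B3LYP-D3(BJ)/def2-SVP in the gas phase. The geometry's own level gives a reaction energy of -86.4 kcal/mol in electronic energy between the minima at the two ends of the path at B3LYP-D3(BJ)/def2-SVP in the gas phase. The relaxed molecules give a reaction energy of -95.7 kcal/mol in electronic energy between the separate, relaxed molecules of the two sides at ωB97M-V/def2-TZVP//B3LYP-D3(BJ)/def2-SVP in the gas phase. The blind forecast of -68.0 kcal/mol for the reaction energy in electronic energy between the separate, relaxed molecules of the two sides at ωB97M-V/def2-TZVP//B3LYP-D3(BJ)/def2-SVP in the gas phase lies 27.7 kcal/mol over the calculated value.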